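In `N/[CH:7]=[N:1]/[C:2](O)=[CH:3]\O>>N[CH:7]1[N:1]=[C:2](O)[CH:3]1O` an amino group sits on C7, a hydroxyl group on C2 and a second hydroxyl group on C3, and C7 and C3 each carry one hydrogen. The class of this step gathers steps that start from one molecule, drawn from a public data set and recomputed alike, in each of which, as here, a carbon-carbon bond forms, a carbon-nitrogen single bond becomes a double bond, a carbon-carbon double bond becomes a single bond and a carbon-nitrogen double bond becomes a single bond. Of a structure only the changing bonds, and which of them have an atom in common, decide on membership; 10 non-hydrogen atoms is the largest member's size. The reactant is an open chain. Its reacting atoms run in the order C7, N1, C2, C3. Two double bonds stand in that stretch, C7-N1 and C2-C3, with the single bond C2-N1 between them. The drawing places the amino group and C2 on opposite sides of the C7-N1 double bond. C7 and C3 are the two ends of the stretch, and they share no bond in the reactant. C2 carries no hydrogen, and N1 carries nothing beyond its two neighbours in the chain. In the step C3-C7 forms and closes a ring of four atoms, one nitrogen and three carbons. C2-C3 drops to a single bond, C7-N1 drops to a single bond, and C2-N1 rises to a double bond, the one double bond of the product. C7 and C3 are now ring carbons with four single bonds each: amino and hydrogen on C7, hydroxyl and hydrogen on C3. On geometries from B3LYP-D3(BJ)/def2-SVP throughout: electronic energies in the gas phase, with barriers from the minimum at the reactant end of the path. At B3LYP-D3(BJ)/def2-SVP this step's barrier is 34.2 kcal/mol, at ωB97M-V/def2-TZVP 34.0 kcal/mol: a move by -0.2 kcal/mol. The 289 steps of its class computed alike show -0.8 kcal/mol in the median for that change, eight of ten between -3.4 kcal/mol and +0.7 kcal/mol: this step lies inside that span. Here the allowance outweighs the class's median move, -0.8 kcal/mol; take the barrier at B3LYP-D3(BJ)/def2-SVP of a next step computed alike and add the median of its class; the barrier at ωB97M-V/def2-TZVP should lie within 2.6 kcal/mol of that: in the class itself that held for eight of ten or more of the steps. Left as it stands, this step's 34.2 kcal/mol at B3LYP-D3(BJ)/def2-SVP lies 0.2 kcal/mol from its barrier at ωB97M-V/def2-TZVP; with the median added the sum reads 33.4 kcal/mol and misses by 0.6 kcal/mol: within the allowance; here the barrier at B3LYP-D3(BJ)/def2-SVP taken as it is lies nearer than the sum. This step belongs to the 289 steps counted.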